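`C[C:4](=[O:1])/[CH:8]=[CH:2]\[O:7][SiH2:6]c1ccco1`

The bond to be made is O1-Si6 and the bond to be broken is O7-Si6 in the reaction `C[C:4](=[O:1])/[CH:8]=[CH:2]\[O:7][SiH2:6]c1ccco1>>C/[C:4]([O:1][SiH2:6]c1ccco1)=[CH:8]/[CH:2]=[O:7]`. As drawn, from left to right, this step is a 1,5-shift of a silyl group between the two oxygens of a silyl enol ether of a 1,3-dicarbonyl compound. The reactant is a methyl ketone: C4 carries the methyl group, the carbonyl oxygen O1 and the vinylic carbon C8. C8 bears one hydrogen and is double-bonded to C2, which bears one hydrogen and O7. C4 and O7 stand cis across the C8-C2 double bond. O7 links C2 to Si6, a silicon that carries two hydrogens and a furan ring, joined through the ring carbon next to the ring oxygen. The product is an aldehyde: C2 bears one hydrogen and the carbonyl oxygen O7, and O1 links C4 to Si6. O1 and C2 stand cis across the C4-C8 double bond. C4-C8 rises to a double bond, and C2-O7 rises to a double bond. O1-C4 drops to a single bond, and C8-C2 drops to a single bond. Barriers are heights above the reactant at its lowest located minimum; the geometries are those optimised in the gas phase, and a solvent model enters by single-point energies on them; the level is B3LYP-D3(BJ)/def2-SVP throughout, and the kind of energy is electronic. For this step the calculation gives a barrier of 3.9 kcal/mol in a conductor-like polarizable continuum model of acetonitrile and of 3.5 kcal/mol in the SMD (solvation model based on density) continuum model of acetonitrile; that makes a shift of -0.4 kcal/mol. Among the steps counted for the class, 171 in all, the same change of model shifts the barrier by -0.2 kcal/mol in the median, and by -0.3 kcal/mol to -0.2 kcal/mol in eight of ten; this step belongs to those counted and lies below that span. For a further step that belongs to this class, the estimate of the barrier in the SMD model of acetonitrile is the value in the conductor-like model of acetonitrile less 0.2 kcal/mol, plus or minus 0.1 kcal/mol, the farthest that the span runs from its median; that margin is on the change of model alone. This step's barrier by the rule is 3.9 kcal/mol less 0.2 kcal/mol, which is 3.7 kcal/mol, beside 3.5 kcal/mol computed in the SMD model of acetonitrile, so that 0.2 kcal/mol lies between the two, outside the margin; had nothing been taken off, 0.4 kcal/mol would lie between the two.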